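On the left stands `CC[CH:6]=[N+:7]=[N-:2]`. C6 carries an ethyl group and one hydrogen and is double-bonded to N7, which bears the formal plus charge; N7 is double-bonded to the end atom N2, which bears the formal minus charge. Its partner is `C1[CH:5]=[CH:3]1`, a three-membered ring in which C5 and C3 share the double bond. Each of these two carbons carries one hydrogen, and a methylene carbon closes the ring, so the only group next to the double bond is that methylene.

The whole change as drawn is `CC[CH:6]=[N+:7]=[N-:2].C1[CH:5]=[CH:3]1>>CC[C@H:6]1[N:7]=[N:2][C@@H:3]2C[C@H:5]12`. As a synthetic chemist, I look at the ends of each piece. C6 and N2 are the two ends of the three-atom diazo chain, and C5 and C3 are the two ends of the double bond, so a new ring can close across them. C6-C5 forms and N2-C3 forms, two new bonds in the same step. C6-N7 drops to a single bond, and C5-C3 drops to a single bond.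

The product `CC[C@H:6]1[N:7]=[N:2][C@@H:3]2C[C@H:5]12` is a five-membered ring of C6, N7, N2, C3 and C5, with N7 and N2 double-bonded to each other. It shares C5-C3 with the three-membered ring, which stays in place. Both nitrogens stay in the product, every atom of both partners is accounted for in the drawing, and the ethyl group now hangs on a ring carbon. C6, C3 and C5 are all drawn as stereocentres. At the saddle point the reacting atoms form a ring of five atoms.

How high is the barrier for this step?

No structure was relaxed in a solvent: each number there rests on single points at the gas-phase geometries and is set against the gas phase; energies are electronic, at B3LYP-D3(BJ)/def2-SVP, the barrier counted from the complex of the two partners; 0.5 kcal/mol or less counts as about the same. The calculation gives this step a barrier of 8.3 kcal/mol in the gas phase. For acetonitrile, the conductor-like model leaves the barrier unchanged to the tenth of a kcal/mol; SMD leaves it unchanged to the tenth of a kcal/mol: both count as about the same as in the gas phase. For toluene, the conductor-like model leaves the barrier unchanged to the tenth of a kcal/mol; SMD raises it by 0.2 kcal/mol: both count as about the same as in the gas phase. Between the two solvents in the conductor-like model the barrier differs by 0.0 kcal/mol, which counts as about the same. The ethyl group on C6 and the methylene carbon stay as drawn on both sides of the arrow. The charges are IAO charges. The labelled atoms are C6, N7 and N2 of the diazo chain and C5 and C3 of the ring double bond: at them C6-C5 and N2-C3 form, C6-N7 and C5-C3 drop to single bonds, and N7-N2 is drawn double on both sides. At the transition state the labelled atoms bear 0.16 e less charge, signs aside, than at the reactant end of the path. Of every 100 steps computed alike whose labelled atoms bear over 0.10 e less charge, signs aside, at the transition state, acetonitrile in the conductor-like model lowers the barrier in 31, leaves it about the same in 38 and raises it in 31: this step is one of the 38 with about the same barrier; in SMD acetonitrile leaves this step's barrier about the same.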